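`COC(=O)[C:4](/[CH:5]=[CH:3]/c1ccccn1)=[N+:8]=[N-:6]`

The ester group sits on C4, the carbon that also carries the diazo nitrogens N8 and N6, and a pyridine ring sits on C3, at the other end of the C3-C5 double bond. C5 joins that double bond to C4. The step is drawn as `COC(=O)[C:4](/[CH:5]=[CH:3]/c1ccccn1)=[N+:8]=[N-:6]>>COC(=O)[C:4]1=[CH:5][C@@H:3](c2ccccn2)[N:6]=[N:8]1`.

Read from left to right, the drawing shows one new bond: C3-N6 forms. C3-C5 and C4-N8 drop to single bonds, and C5-C4 rises to a double bond. The terminal nitrogen N6 thus ends up joined to the carbon bearing the pyridine ring, and the ester group stays on C4, now a ring atom. The product is a five-membered ring with two adjacent nitrogens, and it has a stereocentre at the carbon bearing the pyridine ring. As drawn, from left to right, this step is a 1,5-electrocyclisation of a vinyldiazo compound to a 3H-pyrazole.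

Three questions are open from here. How high does the saddle point of this step stand above the reactant? How much of that number rests on the choice of level, with the geometries held in place? And where does the path end relative to its start?

A barrier needs a stated convention: unless something else is named, an energy here is an electronic energy at ωB97M-V/def2-TZVP on geometries from B3LYP-D3(BJ)/def2-SVP in the gas phase, and a barrier is counted from the reactant at its lowest located minimum. In the calculation, this step faces a 29.0 kcal/mol barrier in electronic energy above the reactant at its lowest located minimum at ωB97M-V/def2-TZVP//B3LYP-D3(BJ)/def2-SVP in the gas phase.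

That is one number for this saddle point, and the calculation holds three others beside it. What does a change of level alone do to the barrier? With the saddle point and the minima on both sides kept as optimised at B3LYP-D3(BJ)/def2-SVP, the barrier in electronic energy above the reactant at its lowest located minimum in the gas phase comes to 29.7 kcal/mol at B3LYP-D3(BJ)/def2-SVP, 26.6 kcal/mol at B3LYP-D3(BJ)/6-31G(d), 27.9 kcal/mol at PBE0-D3(BJ)/def2-TZVP and 29.0 kcal/mol at ωB97M-V/def2-TZVP.

Each shift that comes next is counted against the level that produced the geometries. Set against B3LYP-D3(BJ)/def2-SVP, B3LYP-D3(BJ)/6-31G(d)//B3LYP-D3(BJ)/def2-SVP lowers the barrier, counted from the reactant at its lowest located minimum, by 3.0 kcal/mol, both in electronic energy in the gas phase. In the same way, set against B3LYP-D3(BJ)/def2-SVP, PBE0-D3(BJ)/def2-TZVP//B3LYP-D3(BJ)/def2-SVP lowers the barrier, counted from the reactant at its lowest located minimum, by 1.8 kcal/mol, both in electronic energy in the gas phase.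

The last question concerns the two ends of the path. The step has a reaction energy in electronic energy between the minima at the two ends of the path at B3LYP-D3(BJ)/def2-SVP in the gas phase that comes to 6.2 kcal/mol. It also has a reaction energy in electronic energy between the minima at the two ends of the path at ωB97M-V/def2-TZVP//B3LYP-D3(BJ)/def2-SVP in the gas phase that comes to -3.2 kcal/mol.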